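What do the drawn structures say before any energy is asked for? In `C=[C:6]=[CH2:4]` the central carbon C6 carries two double bonds, one to the methylene end C4 and one to an unlabelled methylene end. In `N[C:9]#[C:2][OH:7]` the triple bond C2-C9 has an amino group on C9 and the hydroxyl oxygen O7 on C2. The product `[H]/[O+:7]=[C-:2]\[C:9]1(N)[C:6](=C)[CH2:4]1` keeps the amino group on C9 and the exocyclic methylene group on C6.

Which bonds must change? C9-C4 forms and C9-C6 forms, so C9 alone joins both carbons of one allene double bond. C4-C6 drops to a single bond. C2-C9 drops to a single bond. O7-C2 rises to a double bond, with a positive formal charge drawn on O7 and a negative one on C2. At the saddle point the reacting atoms form a ring of three atoms.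

The saddle point and the minima on both sides were optimised at B3LYP-D3(BJ)/def2-SVP; every other level is a single point on those geometries. How far does the barrier move when the level changes? A convention has to be fixed beforehand: energies are given in electronic energy at B3LYP-D3(BJ)/def2-SVP in the gas phase, unless something else is named, and a barrier is counted from the separated molecules.

What does the step to the second level do? The calculation gives that going from B3LYP-D3(BJ)/def2-SVP to M06-2X/def2-TZVP//B3LYP-D3(BJ)/def2-SVP, in electronic energy in the gas phase, raises the barrier, counted from the separated molecules, by 6.9 kcal/mol. And the step to the third? Here the calculation gives that going from B3LYP-D3(BJ)/def2-SVP to ωB97M-V/def2-TZVP//B3LYP-D3(BJ)/def2-SVP, in electronic energy in the gas phase, raises the barrier, counted from the separated molecules, by 2.9 kcal/mol.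

How high, then, is the barrier itself at each of the three levels? According to the calculation, the barrier in electronic energy above the separated molecules in the gas phase, always with the saddle point and the minima on both sides as optimised at B3LYP-D3(BJ)/def2-SVP, comes to 38.5 kcal/mol at B3LYP-D3(BJ)/def2-SVP, 45.4 kcal/mol at M06-2X/def2-TZVP and 41.4 kcal/mol at ωB97M-V/def2-TZVP.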